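`C/[N+:2]([CH2-:8])=[CH:1]/C#N.CN(C)[CH:9]=[CH2:4]`

Two bonds have to be made: C1-C9 forms and C8-C4 forms. The partners are `C/[N+:2]([CH2-:8])=[CH:1]/C#N`, in which C1 and C8 both sit on N2, and `CN(C)[CH:9]=[CH2:4]`, in which C9 bears the dimethylamino group and C4 is the methylene end. Joined at both ends, they give `CN(C)[C@@H:9]1[C@@H:1](C#N)[N:2](C)[CH2:8][CH2:4]1`, a ring of five atoms as drawn. The saddle point located for this step has the endo shape.

How high is the barrier? Before any figure means anything, one has to know what kind of figure it is. The convention comes first: what follows is electronic energy at ωB97M-V/def2-TZVP on geometries from B3LYP-D3(BJ)/def2-SVP in the gas phase wherever nothing else is named, with each barrier counted from the separated molecules. Under that convention the calculation finds a 3.7 kcal/mol barrier in electronic energy above the separated molecules at ωB97M-V/def2-TZVP//B3LYP-D3(BJ)/def2-SVP in the gas phase.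

What does the vibrational ground state do to it? The answer is a 5.6 kcal/mol barrier in electronic energy with zero-point energy above the separated molecules at ωB97M-V/def2-TZVP//B3LYP-D3(BJ)/def2-SVP in the gas phase. And the thermal terms? They lead to a 4.8 kcal/mol barrier in enthalpy above the separated molecules at ωB97M-V/def2-TZVP//B3LYP-D3(BJ)/def2-SVP in the gas phase. What remains to be asked is the free energy, and here the computed value is a 19.1 kcal/mol barrier in free energy (harmonic, 1 atm) above the separated molecules at ωB97M-V/def2-TZVP//B3LYP-D3(BJ)/def2-SVP in the gas phase.

How far can the softest vibrations be trusted as harmonic oscillators? In the treatment after Grimme, the entropy of every vibration is placed between that of a harmonic oscillator and that of a free rotor, closer to the rotor the softer the vibration is, while zero-point energy and enthalpy stay harmonic. With it the same saddle point shows a 19.2 kcal/mol barrier in free energy (low modes after Grimme, 1 atm) above the separated molecules at ωB97M-V/def2-TZVP//B3LYP-D3(BJ)/def2-SVP in the gas phase.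

Which standard state is meant? Changing it yields a 17.2 kcal/mol barrier in free energy (harmonic, 1 M) above the separated molecules at ωB97M-V/def2-TZVP//B3LYP-D3(BJ)/def2-SVP in the gas phase, and with the Grimme treatment a 17.4 kcal/mol barrier in free energy (low modes after Grimme, 1 M) above the separated molecules at ωB97M-V/def2-TZVP//B3LYP-D3(BJ)/def2-SVP in the gas phase.

What do other levels say on the same structures? Side by side, on the geometries optimised at B3LYP-D3(BJ)/def2-SVP, the saddle point's and those of the minima on both sides, the barrier in electronic energy above the separated molecules in the gas phase comes to -1.7 kcal/mol at B3LYP-D3(BJ)/def2-SVP, -2.8 kcal/mol at PBE0-D3(BJ)/def2-SVP, -0.1 kcal/mol at PBE0-D3(BJ)/def2-TZVP and 3.7 kcal/mol at ωB97M-V/def2-TZVP. Against the level of the geometry itself, going from B3LYP-D3(BJ)/def2-SVP to PBE0-D3(BJ)/def2-SVP//B3LYP-D3(BJ)/def2-SVP, in electronic energy in the gas phase, lowers the barrier, counted from the separated molecules, by 1.1 kcal/mol. Likewise, going from B3LYP-D3(BJ)/def2-SVP to PBE0-D3(BJ)/def2-TZVP//B3LYP-D3(BJ)/def2-SVP, in electronic energy in the gas phase, raises the barrier, counted from the separated molecules, by 1.6 kcal/mol.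

Last comes the medium. For toluene, going from the gas phase to a conductor-like polarizable continuum model of toluene at B3LYP-D3(BJ)/def2-SVP, in electronic energy, raises the barrier, counted from the separated molecules, by 1.1 kcal/mol. For acetonitrile, going from the gas phase to a conductor-like polarizable continuum model of acetonitrile at B3LYP-D3(BJ)/def2-SVP, in electronic energy, raises the barrier, counted from the separated molecules, by 2.0 kcal/mol.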